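Notes to self on the proton shift in `[H]/[N:5]=[C:3](\C=C)[C:1](O)=[C:7](N)[NH2:8]`. The ring in which everything happens at the saddle point has six atoms: H8, N8, C7, C1, C3 and N5. Reading the labelled reactant `[H]/[N:5]=[C:3](\C=C)[C:1](O)=[C:7](N)[NH2:8]`, H8 sits on the amino nitrogen N8, N8 is bonded to C7, C7 is doubly bonded to C1, C1 is singly bonded to C3, and C3 carries the imine nitrogen N5. The hydroxyl group stays on C1, the second amino group stays on C7, and the vinyl group stays on C3; none of these takes part.

What has to change to reach `[H]/[N:8]=[C:7](N)/[C:1](O)=[C:3](/C=C)[NH2:5]`? N8-H8 breaks and N5-H8 forms. Along the chain the double bonds swap places. C7-N8 rises to a double bond. C1-C7 drops to a single bond. C1-C3 rises to a double bond. C3-N5 drops to a single bond. So the imine end turns into an amine end and the amine end into an imine end, with one hydrogen handed across.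

Open questions for these notes: how high is the barrier for this hand-over, and how does that number move when the energy is taken again at the other levels? The saddle point and the minima on both sides were optimised once only, and the other levels are single points on those structures.

Convention up front: what follows is electronic energy at B3LYP-D3(BJ)/def2-SVP in the gas phase wherever nothing else is named, with each barrier counted from the minimum at the reactant end of the path.

The calculation finds a barrier in electronic energy above the minimum at the reactant end of the path at B3LYP-D3(BJ)/def2-SVP in the gas phase that comes to 3.4 kcal/mol. Between the two end minima there is a reaction energy in electronic energy between the minima at the two ends of the path at B3LYP-D3(BJ)/def2-SVP in the gas phase that comes to -5.3 kcal/mol.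

Next level in the series. Here the hydrogen transfer has a barrier in electronic energy above the minimum at the reactant end of the path at M06-2X/def2-TZVP//B3LYP-D3(BJ)/def2-SVP in the gas phase that comes to 4.4 kcal/mol. As for the shift, set against B3LYP-D3(BJ)/def2-SVP, M06-2X/def2-TZVP//B3LYP-D3(BJ)/def2-SVP moves the barrier, counted from the minimum at the reactant end of the path, by 1.0 kcal/mol, which counts as about the same, both in electronic energy in the gas phase. For the two ends this single point yields a reaction energy in electronic energy between the minima at the two ends of the path at M06-2X/def2-TZVP//B3LYP-D3(BJ)/def2-SVP in the gas phase that comes to -5.6 kcal/mol.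

Third level, same triple-zeta basis as the one just covered. The step comes out with a barrier in electronic energy above the minimum at the reactant end of the path at ωB97M-V/def2-TZVP//B3LYP-D3(BJ)/def2-SVP in the gas phase that comes to 5.7 kcal/mol. The ends are separated by a reaction energy in electronic energy between the minima at the two ends of the path at ωB97M-V/def2-TZVP//B3LYP-D3(BJ)/def2-SVP in the gas phase that comes to -5.1 kcal/mol. For the barrier, set against B3LYP-D3(BJ)/def2-SVP, ωB97M-V/def2-TZVP//B3LYP-D3(BJ)/def2-SVP raises the barrier, counted from the minimum at the reactant end of the path, by 2.3 kcal/mol, both in electronic energy in the gas phase.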